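All four paths start from the same two molecules, `C/[N+:2]([CH2-:8])=[CH:10]/[C:5](C)=[O:6]` and the alkene `C[Se][CH:7]=[CH2:4]`, and each path is one reaction step. In that step the atoms C8, N2 and C10 of the former close onto the alkene carbons C4 and C7, and two new carbon-carbon bonds form. C10 carries the acetyl group and C7 the methylselanyl group, while C8 and C4 are the unsubstituted methylene ends. C4-C7 and N2-C10 each drop to a single bond on every path. Each product holds a five-membered ring with a methyl group on its nitrogen.

The paths part over which ends meet. One pairing forms C10-C4 and C8-C7, and the two substituted carbons stand apart in the ring: `C/[N+:2]([CH2-:8])=[CH:10]/[C:5](C)=[O:6].C[Se][CH:7]=[CH2:4]>>C[Se][C@@H:7]1[CH2:8][N:2](C)[C@H:10]([C:5](C)=[O:6])[CH2:4]1`. The exo substituted carbons apart path leads to `C[Se][C@H:7]1[CH2:4][C@@H:10]([C:5](C)=[O:6])[N:2](C)[CH2:8]1` and the endo substituted carbons apart path to `C[Se][C@H:7]1[CH2:4][C@H:10]([C:5](C)=O)[N:2](C)[CH2:8]1`. The other pairing forms C10-C7 and C8-C4, and the two substituted carbons end up bonded to each other: the exo substituted carbons bonded path leads to `C[Se][C@@H]1CCN(C)[C@@H]1C(C)=O`, the endo substituted carbons bonded path to `C[Se][C@H]1CCN(C)[C@@H]1C(C)=O`. Within a pairing the new bonds are the same, and the two paths go by the names exo and endo; in all four transition states the carbonyl of the acetyl group is s-cis to the reacting N2-C10 double bond.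

Three questions stand open. How far has each new bond come at its transition state? How high does each barrier stand over the separated molecules? And does the gap between barriers run with the pairing of the ends or with the names exo and endo?

The measure of progress here is bond order, and bond orders are Wiberg bond orders in the IAO basis, at B3LYP-D3(BJ)/def2-SVP. Start with the pairing that keeps the substituted carbons apart. C10-C4 has covered 26% of the way to its product bond order at the transition state of the exo substituted carbons apart path, and C8-C7 has covered 39% of the way to its product bond order. Its endo counterpart comes next: C10-C4 has covered 26% of the way to its product bond order at the transition state of the endo substituted carbons apart path, and C8-C7 has covered 33% of the way to its product bond order. Now the pairing that joins the substituted carbons. C10-C7 has covered 17% of the way to its product bond order at the transition state of the exo substituted carbons bonded path, and C8-C4 has covered 44% of the way to its product bond order. In its endo counterpart, C10-C7 has covered 21% of the way to its product bond order at the transition state of the endo substituted carbons bonded path, and C8-C4 has covered 35% of the way to its product bond order. A single value per path comes next: the two forming bonds have made 33% of their change in bond order on average at the transition state of the exo substituted carbons apart path, and the two forming bonds have made 30% of their change in bond order on average at the transition state of the exo substituted carbons bonded path. For the two endo structures, the two forming bonds have made 29% of their change in bond order on average at the transition state of the endo substituted carbons apart path, and the two forming bonds have made 28% of their change in bond order on average at the transition state of the endo substituted carbons bonded path.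

Now to the energies: energies are given in electronic energy at ωB97M-V/def2-TZVP//B3LYP-D3(BJ)/def2-SVP in the gas phase, unless something else is named, and a barrier is counted from the separated molecules. In rising order of the barrier in electronic energy above the separated molecules at ωB97M-V/def2-TZVP//B3LYP-D3(BJ)/def2-SVP in the gas phase: the endo substituted carbons bonded path, 2.9 kcal/mol, and the endo substituted carbons apart path, 3.7 kcal/mol, about the same; the exo substituted carbons bonded path, 5.4 kcal/mol, and the exo substituted carbons apart path, 5.6 kcal/mol, about the same. The four barriers span a range of 2.7 kcal/mol between the lowest and the highest value of the barrier in electronic energy above the separated molecules at ωB97M-V/def2-TZVP//B3LYP-D3(BJ)/def2-SVP in the gas phase in the series. For the two endo paths, the barrier in electronic energy above the separated molecules at ωB97M-V/def2-TZVP//B3LYP-D3(BJ)/def2-SVP in the gas phase of the endo substituted carbons apart path and that of the endo substituted carbons bonded path lie 0.8 kcal/mol apart, which counts as about the same. On these two, the endo substituted carbons bonded path and the endo substituted carbons apart path lie too close to name a winner. Within the pairing that joins the substituted carbons, the barrier in electronic energy above the separated molecules at ωB97M-V/def2-TZVP//B3LYP-D3(BJ)/def2-SVP in the gas phase of the endo substituted carbons bonded path lies 2.5 kcal/mol below that of the exo substituted carbons bonded path.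

Which features of the transition states come next? On the position along the path, the transition state is early in all four paths. The two new bonds of one structure can be set against each other: at the transition state of the exo substituted carbons bonded path, C10-C7 is less advanced than C8-C4. Synchronicity gives one further number for each structure, and the calculation finds a synchronicity of 0.80 at the transition state of the exo substituted carbons apart path and a synchronicity of 0.55 at the transition state of the exo substituted carbons bonded path. The endo structures show a synchronicity of 0.89 at the transition state of the endo substituted carbons apart path and a synchronicity of 0.75 at the transition state of the endo substituted carbons bonded path.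

Each path ends at its product, and the exo pair comes to a reaction energy of -55.1 kcal/mol in electronic energy between the separate, relaxed molecules of the two sides at ωB97M-V/def2-TZVP//B3LYP-D3(BJ)/def2-SVP in the gas phase on the exo substituted carbons apart path and a reaction energy of -56.4 kcal/mol in electronic energy between the separate, relaxed molecules of the two sides at ωB97M-V/def2-TZVP//B3LYP-D3(BJ)/def2-SVP in the gas phase on the exo substituted carbons bonded path. The endo pair comes to a reaction energy of -56.3 kcal/mol in electronic energy between the separate, relaxed molecules of the two sides at ωB97M-V/def2-TZVP//B3LYP-D3(BJ)/def2-SVP in the gas phase on the endo substituted carbons apart path and a reaction energy of -55.3 kcal/mol in electronic energy between the separate, relaxed molecules of the two sides at ωB97M-V/def2-TZVP//B3LYP-D3(BJ)/def2-SVP in the gas phase on the endo substituted carbons bonded path. The geometries come with barriers of their own, and the exo pair has a barrier of 0.9 kcal/mol in electronic energy above the separated molecules at B3LYP-D3(BJ)/def2-SVP in the gas phase on the exo substituted carbons apart path and a barrier of -1.2 kcal/mol in electronic energy above the separated molecules at B3LYP-D3(BJ)/def2-SVP in the gas phase on the exo substituted carbons bonded path. The endo pair has a barrier of 0.3 kcal/mol in electronic energy above the separated molecules at B3LYP-D3(BJ)/def2-SVP in the gas phase on the endo substituted carbons apart path and a barrier of -1.2 kcal/mol in electronic energy above the separated molecules at B3LYP-D3(BJ)/def2-SVP in the gas phase on the endo substituted carbons bonded path.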